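`C[S@@:2]([CH2:7][CH3:6])=[N:8]C(=O)c1ccc(C(F)(F)F)cc1`

Notes to self, for later. S2 carries three things: a methyl group, an ethyl group and a double bond to N8. The ethyl group is attached through C7, with C6 as its end carbon, and H6 is one of the hydrogens on C6. N8 bears an acyl group, and the carbonyl carbon is joined to a benzene ring with a trifluoromethyl group para to it.

As drawn: `C[S@@:2]([CH2:7][CH3:6])=[N:8]C(=O)c1ccc(C(F)(F)F)cc1>>[CH2:6]=[CH2:7].C[S:2][NH:8]C(=O)c1ccc(C(F)(F)F)cc1`.

So H6-N8 forms, H6-C6 breaks, C7-S2 breaks, S2-N8 drops to a single bond, and C6-C7 rises to a double bond.

As drawn, from left to right, this step is a syn elimination of a sulfilimine over five centres, the nitrogen taking the beta hydrogen, giving an alkene and a sulfenamide.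

The forecaster thought the nitrogen here should be more basic than the oxygen of a sulfoxide, which should ease the hydrogen transfer. The forecaster argued that the acyl group and its electron-poor ring should temper that basicity and push the barrier back up. It expected no extra help from the ethyl group, since it offers only primary, unactivated hydrogens. The forecaster concluded that the barrier should sit below those of sulfoxide eliminations. For the reaction energy, the forecaster reasoned that a strong nitrogen-hydrogen bond and a new carbon-carbon pi bond should outweigh the weak sulfur-nitrogen bond and the carbon-sulfur bond. It expected no electronic penalty for the split into two molecules, and it expected the step to run downhill.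

Energies are given in electronic energy at ωB97M-V/def2-TZVP//B3LYP-D3(BJ)/def2-SVP in the gas phase, unless something else is named, and a barrier is counted from the reactant at its lowest located minimum.

How high is the saddle point? The calculation finds a barrier in electronic energy above the reactant at its lowest located minimum at ωB97M-V/def2-TZVP//B3LYP-D3(BJ)/def2-SVP in the gas phase that comes to 37.2 kcal/mol.

The blind forecast of 25.0 kcal/mol for the barrier in electronic energy above the reactant at its lowest located minimum at ωB97M-V/def2-TZVP//B3LYP-D3(BJ)/def2-SVP in the gas phase was 12.2 kcal/mol too low.

That is the bare electronic figure, and the same saddle point can be quoted in other kinds of energy. Zero-point energy comes first: going from electronic energy to electronic energy with zero-point energy at B3LYP-D3(BJ)/def2-SVP in the gas phase lowers the barrier, counted from the reactant at its lowest located minimum, by 3.9 kcal/mol. On the main energies, this kind shows a barrier in electronic energy with zero-point energy above the reactant at its lowest located minimum at ωB97M-V/def2-TZVP//B3LYP-D3(BJ)/def2-SVP in the gas phase that comes to 33.3 kcal/mol.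

The enthalpy of activation is the heat content of the saddle point minus that of the reactant, meaning electronic energy plus zero-point energy, thermal terms and the pressure-volume term. For this step the next entry is a barrier in enthalpy above the reactant at its lowest located minimum at ωB97M-V/def2-TZVP//B3LYP-D3(BJ)/def2-SVP in the gas phase that comes to 33.2 kcal/mol. Then comes a barrier in free energy (harmonic, 1 atm) above the reactant at its lowest located minimum at ωB97M-V/def2-TZVP//B3LYP-D3(BJ)/def2-SVP in the gas phase that comes to 32.8 kcal/mol. Treating the low modes after Grimme gives a barrier in free energy (low modes after Grimme, 1 atm) above the reactant at its lowest located minimum at ωB97M-V/def2-TZVP//B3LYP-D3(BJ)/def2-SVP in the gas phase that comes to 33.0 kcal/mol. Switching the standard state leaves a barrier in free energy (harmonic, 1 M) above the reactant at its lowest located minimum at ωB97M-V/def2-TZVP//B3LYP-D3(BJ)/def2-SVP in the gas phase that comes to 32.8 kcal/mol and a barrier in free energy (low modes after Grimme, 1 M) above the reactant at its lowest located minimum at ωB97M-V/def2-TZVP//B3LYP-D3(BJ)/def2-SVP in the gas phase that comes to 33.0 kcal/mol.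

Where does the count start? Everything so far starts from the reactant at its lowest located minimum, and the path has a minimum of its own at the reactant end. The path itself shows a barrier in electronic energy above the minimum at the reactant end of the path at ωB97M-V/def2-TZVP//B3LYP-D3(BJ)/def2-SVP in the gas phase that comes to 37.1 kcal/mol.

Now where the step leads. The path ends with a 3.2 kcal/mol reaction energy in electronic energy between the minima at the two ends of the path at ωB97M-V/def2-TZVP//B3LYP-D3(BJ)/def2-SVP in the gas phase. The geometry level has a -2.6 kcal/mol reaction energy in electronic energy between the minima at the two ends of the path at B3LYP-D3(BJ)/def2-SVP in the gas phase. The separated products show a 7.8 kcal/mol reaction energy in electronic energy between the separate, relaxed molecules of the two sides at ωB97M-V/def2-TZVP//B3LYP-D3(BJ)/def2-SVP in the gas phase.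

The blind forecast of -6.0 kcal/mol for the reaction energy in electronic energy between the separate, relaxed molecules of the two sides at ωB97M-V/def2-TZVP//B3LYP-D3(BJ)/def2-SVP in the gas phase was 13.8 kcal/mol too low.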